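What exactly is "the barrier" of this step, when one saddle point can be quoted with several numbers?

Let us begin with the drawing: `O=C1OCCc2c1cccc2/[CH:10]=[N:11]/c1ccc(F)cc1.O=[C:6]([C@@H]1CCC[N:5]1[C:1]1=[CH:7]COCC1)[OH:9]>>O=C1OCCc2c1cccc2[C@H:10]([NH:11]c1ccc(F)cc1)[C@H:7]1COCC/[C:1]1=[N+:5]1\CCC[C@H]1[C:6](=O)[O-:9]`. C10 is the imine carbon. It is attached to the benzene ring of the lactone and joined by a double bond to N11, which bears the fluorophenyl ring. In the pyranone proline enamine, C7 is joined by a double bond to C1, and C1 bears N5 of the five-membered proline ring. The acid group on that ring holds H9 on O9.

Comparing the two sides, C10-C7 forms, N11-H9 forms and H9-O9 breaks. C1-C7 drops to a single bond, N5-C1 rises to a double bond, and C10-N11 drops to a single bond. The product is drawn with a positive charge on N5 and a negative charge on O9. The drawing shows an addition of a proline enamine to an imine.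

So how high is the saddle point, in which kind of energy, and above what? For the numbers, gas-phase electronic energy is meant, and barriers count from the separated molecules, unless said otherwise. Geometries and energies were computed with OrbMol v2, a neural network potential. The calculation gives the step a 6.8 kcal/mol barrier above the separated molecules, in electronic energy. Only one starting conformer was followed.

Now change the kind of energy. The treatment of low modes after Grimme gives each vibration an entropy between that of a harmonic oscillator and that of a free rotor, closer to the rotor the softer the vibration, while zero-point energy and enthalpy stay harmonic. Going from electronic energy to free energy (298 K, 1 atm, low modes after Grimme) raises the barrier, counted from the separated molecules, by 17.9 kcal/mol. Most of that rise is the price of joining two freely moving molecules into one. The step then has a 24.7 kcal/mol barrier above the separated molecules, in free energy.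

Next, what serves as the zero: the two molecules apart, or the two partners lying together in one minimum? Counted from the complex of the two partners the barrier in electronic energy is 11.1 kcal/mol higher than counted from the separated molecules. The same saddle point then shows a 17.9 kcal/mol barrier above the complex of the two partners, in electronic energy. Its free-energy counterpart is a 19.9 kcal/mol barrier above the complex of the two partners, in free energy.

The step has a reaction energy of 5.6 kcal/mol between the minima at the two ends of the path (a count from the complex of the reactants, not from the separated molecules), in electronic energy. The potential was trained to reproduce ωB97M-V/def2-TZVPD results. The energy of the saddle point was lowered by three tenths of a kcal/mol, a correction fitted to DFT on steps of this kind.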